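On the left of the step stand two molecules. In `CCC[CH2:3][OH:6]`, C3 carries a propyl chain, H3 and the oxygen O6, and O6 in turn carries H6. In `C/[N:8]=[CH:1]/CC(F)F`, N8 carries a methyl group and is double-bonded to C1, and C1 carries a difluoroethyl group. On the right stand `CCC[CH:3]=[O:6]` and `C[NH:8][CH2:1]CC(F)F`.

Which bonds change? H3 passes from C3 to C1, and H6 passes from O6 to N8. H3-C3 breaks, O6-H6 breaks, H3-C1 forms and H6-N8 forms. C3-O6 rises to a double bond and C1-N8 drops to a single bond. The step drawn here, read from left to right, is an uncatalysed transfer of two hydrogens from an alcohol to an imine.

Which structures carry the energies? The saddle point and the minima on both sides were optimised at B3LYP-D3(BJ)/def2-SVP in the gas phase, and every other level named here is a single point on those structures. The level is B3LYP-D3(BJ)/def2-SVP in the gas phase, the energies are given in electronic energy and a barrier is counted from the separated molecules, unless something else is named.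

How high is the barrier at the level of the optimisation? The calculation gives the step a barrier of 18.4 kcal/mol above the separated molecules, in electronic energy at B3LYP-D3(BJ)/def2-SVP in the gas phase.

What comes out when the dispersion term is left off and the basis set is kept? The step then has a barrier of 24.9 kcal/mol above the separated molecules, in electronic energy at B3LYP/def2-SVP//B3LYP-D3(BJ)/def2-SVP in the gas phase.

And with a different functional and a different basis set? Here the saddle point stands at a barrier of 26.3 kcal/mol above the separated molecules, in electronic energy at ωB97X-D/def2-TZVP//B3LYP-D3(BJ)/def2-SVP in the gas phase.

What does the whole step release at each of these levels? Taken in the same order, the step comes out with a reaction energy that comes to -8.4 kcal/mol between the separate, relaxed molecules of the two sides, in electronic energy at B3LYP-D3(BJ)/def2-SVP in the gas phase. Next stands a reaction energy that comes to -7.9 kcal/mol between the separate, relaxed molecules of the two sides, in electronic energy at B3LYP/def2-SVP//B3LYP-D3(BJ)/def2-SVP in the gas phase, and then a reaction energy that comes to -7.3 kcal/mol between the separate, relaxed molecules of the two sides, in electronic energy at ωB97X-D/def2-TZVP//B3LYP-D3(BJ)/def2-SVP in the gas phase.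

How large is each shift in the barrier? For the dispersion term, at B3LYP-D3(BJ)/def2-SVP, in electronic energy, the D3(BJ) dispersion term lowers the barrier, counted from the separated molecules, by 6.5 kcal/mol. Turning to the other functional and basis set, in electronic energy in the gas phase, the change from B3LYP-D3(BJ)/def2-SVP to ωB97X-D/def2-TZVP//B3LYP-D3(BJ)/def2-SVP raises the barrier, counted from the separated molecules, by 7.9 kcal/mol.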